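`O=C(C(F)(F)F)[C@H:5]1[CH:8]=[CH:3][CH2:4][C:6](=O)[O:2]1`

The one position that varies is the group on C5. I try seven groups there: trifluoroacetyl, pentafluorophenyl, trifluoromethyl, 4-acetylphenyl, 4-cyanophenyl, 4-(methoxycarbonyl)phenyl and tert-butyl. Everything else in the molecule stays the same.

I begin with the ring all seven share. It has six members, five carbons and one oxygen. I take the trifluoroacetyl member to fix the labels: `O=C(C(F)(F)F)[C@H:5]1[CH:8]=[CH:3][CH2:4][C:6](=O)[O:2]1`. C5 carries the varied group and one hydrogen. C5 is bonded to the ring oxygen O2 and to C8. C8 and C3 share the ring double bond. C3 is joined to C4, a methylene carbon. C4 is joined to C6, the carbonyl carbon. C6 is bonded back to O2, and the ring is complete.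

Now I write out the whole step: `O=C(C(F)(F)F)[C@H:5]1[CH:8]=[CH:3][CH2:4][C:6](=O)[O:2]1>>O=[C:6]=[O:2].O=C(C(F)(F)F)/[CH:5]=[CH:8]/[CH:3]=[CH2:4]`. Two bonds break: C4-C6 and C5-O2. O2-C6 rises to a double bond, and C6 leaves as part of carbon dioxide. C4-C3 rises to a double bond. C8-C5 rises to a double bond. C3-C8 drops to a single bond. The four carbons C5, C8, C3 and C4 stay as a chain. That chain is a diene, with the varied group on C5 and a methylene end at C4. All seven members run through this same change.

What differs, then? Only what C5 carries. In all seven, the atom bound to C5 from the group is a carbon. I sort the members by what that carbon is.

Four members place a six-membered carbon ring on C5. The pentafluorophenyl member, `O=C1CC=C[C@@H](c2c(F)c(F)c(F)c(F)c2F)O1`, has fluorine on all five free ring positions. The 4-acetylphenyl, 4-cyanophenyl and 4-(methoxycarbonyl)phenyl members have one group on the ring carbon opposite the attachment, and hydrogens on the rest. That one group is an acetyl group, a cyano group or an ester group.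

Three members have no ring in that place. In the trifluoroacetyl member, a carbonyl carbon is bound to C5. In the trifluoromethyl member, the carbon on C5 bears three fluorines. In the tert-butyl member, `CC(C)(C)[C@H]1C=CCC(=O)O1`, it bears three methyl groups.

The varied group sits on an atom of C5-O2. It sits on neither atom of C4-C6. I keep that in mind.

Now the open questions. How high is the barrier for each member? Which other quantity changes along with it? I need energies for this. What follows is electronic energy at ωB97M-V/def2-TZVP on geometries from B3LYP-D3(BJ)/def2-SVP in the gas phase wherever nothing else is named, with each barrier counted from the reactant at its lowest located minimum.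

I set the trifluoroacetyl member beside the pentafluorophenyl member. In the calculation, the barrier in electronic energy above the reactant at its lowest located minimum at ωB97M-V/def2-TZVP//B3LYP-D3(BJ)/def2-SVP in the gas phase for the pentafluorophenyl member, 40.4 kcal/mol, is lower than that for the trifluoroacetyl member, 47.1 kcal/mol. Now the trifluoromethyl group. The calculation finds that the highest barrier in electronic energy above the reactant at its lowest located minimum at ωB97M-V/def2-TZVP//B3LYP-D3(BJ)/def2-SVP in the gas phase in the series is 49.7 kcal/mol, for the trifluoromethyl member. Next I pair two of the rings with a group opposite the attachment. By the computed energies, the barrier in electronic energy above the reactant at its lowest located minimum at ωB97M-V/def2-TZVP//B3LYP-D3(BJ)/def2-SVP in the gas phase for the 4-acetylphenyl member, 38.7 kcal/mol, and that for the 4-cyanophenyl member, 39.5 kcal/mol, are about the same. The remaining pair is the third such ring and the tert-butyl group. For these two, the barrier in electronic energy above the reactant at its lowest located minimum at ωB97M-V/def2-TZVP//B3LYP-D3(BJ)/def2-SVP in the gas phase for the tert-butyl member, 42.7 kcal/mol, is higher than that for the 4-(methoxycarbonyl)phenyl member, 38.7 kcal/mol. Across the seven I am left with a range of 11.0 kcal/mol between the lowest and the highest value of the barrier in electronic energy above the reactant at its lowest located minimum at ωB97M-V/def2-TZVP//B3LYP-D3(BJ)/def2-SVP in the gas phase in the series.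

I will ask about one quantity at a time. I start with the overall step, from the ring to the diene and carbon dioxide. What does each member release or cost over that step? In rising order of the reaction energy in electronic energy between the separate, relaxed molecules of the two sides at ωB97M-V/def2-TZVP//B3LYP-D3(BJ)/def2-SVP in the gas phase: the trifluoroacetyl member, -4.5 kcal/mol; the 4-cyanophenyl member, -2.3 kcal/mol, and the 4-acetylphenyl member, -2.0 kcal/mol, and the 4-(methoxycarbonyl)phenyl member, -1.9 kcal/mol, and the pentafluorophenyl member, -1.8 kcal/mol, about the same; the trifluoromethyl member, 0.6 kcal/mol; the tert-butyl member, 3.8 kcal/mol. Does the reaction energy go along with the barrier here? Among the seven members, in nine of the fifteen pairs that differ in both, the lower barrier in electronic energy above the reactant at its lowest located minimum at ωB97M-V/def2-TZVP//B3LYP-D3(BJ)/def2-SVP in the gas phase goes with the lower reaction energy between the separate, relaxed molecules of the two sides, in the other six with the higher: the two do not go one way together; in two further pairs the barrier differs though the reaction energy does not.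

Now I move to the atoms at the saddle point, one charge at a time. The charges are IAO charges and the bond orders are of Wiberg's kind, in the IAO basis, at B3LYP-D3(BJ)/def2-SVP. O2 is the atom that parts from C5. What charge does it carry? In rising order of the charge on O2 at the transition state: the tert-butyl member, -0.47 e, and the 4-(methoxycarbonyl)phenyl member, -0.46 e, and the 4-acetylphenyl member, -0.46 e, and the 4-cyanophenyl member, -0.46 e, and the pentafluorophenyl member, -0.46 e, about the same; the trifluoroacetyl member, -0.42 e, and the trifluoromethyl member, -0.41 e, about the same. C5 is the carbon that bears the varied group. What charge does that carbon carry? In rising order of the charge on C5 at the transition state: the trifluoroacetyl member, -0.03 e, and the trifluoromethyl member, -0.01 e, about the same; the pentafluorophenyl member, 0.03 e, and the 4-(methoxycarbonyl)phenyl member, 0.04 e, and the 4-acetylphenyl member, 0.04 e, and the 4-cyanophenyl member, 0.04 e, about the same; the tert-butyl member, 0.07 e. Does the charge on C5 go along with the barrier here? Among the seven members, in ten of the fourteen pairs that differ in both, the lower barrier in electronic energy above the reactant at its lowest located minimum at ωB97M-V/def2-TZVP//B3LYP-D3(BJ)/def2-SVP in the gas phase goes with the more positive charge on C5 at the transition state, in the other four with the more negative: the two do not go one way together; in three further pairs the barrier differs though that charge does not.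

Next I look at the two bonds that break. Where along the path does the saddle point sit? The transition state is central in all seven members. Which of C4-C6 and C5-O2 has come further? I check one member from each kind of group. At the transition state of the trifluoromethyl member, C4-C6 is less advanced than C5-O2. C5-O2 is further along than C4-C6 at the transition state of the tert-butyl member. C5-O2 is further along than C4-C6 at the transition state of the 4-cyanophenyl member.

Now I want the distances themselves, and I take the members with a ring on C5 to start. The optimised structures have 1.73 Å for C4-C6 and 2.20 Å for C5-O2 at the transition state of the pentafluorophenyl member and 1.73 Å for C4-C6 and 2.20 Å for C5-O2 at the transition state of the 4-cyanophenyl member. Beside them stand 1.72 Å for C4-C6 and 2.22 Å for C5-O2 at the transition state of the 4-acetylphenyl member and 1.72 Å for C4-C6 and 2.22 Å for C5-O2 at the transition state of the 4-(methoxycarbonyl)phenyl member. Among the groups without a ring, I read 1.75 Å for C4-C6 and 2.13 Å for C5-O2 at the transition state of the trifluoroacetyl member, 1.79 Å for C4-C6 and 2.12 Å for C5-O2 at the transition state of the trifluoromethyl member and 1.77 Å for C4-C6 and 2.25 Å for C5-O2 at the transition state of the tert-butyl member. Does the C5-O2 distance at the transition state go along with the barrier here? Among the seven members, in ten of the twelve pairs that differ in both, the lower barrier in electronic energy above the reactant at its lowest located minimum at ωB97M-V/def2-TZVP//B3LYP-D3(BJ)/def2-SVP in the gas phase goes with the longer C5-O2 distance at the transition state, in the other two with the shorter; in five further pairs the barrier differs though that distance does not.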